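`N#Cc1ccc([CH2:8][C:7](=[O:4])[N-:2][Cl:5])cc1`

Start with the nitrogen N2 of the anion, the atom that carries the negative charge. Two groups sit on it: the chlorine Cl5 and the carbonyl carbon C7. C7 in turn bears the oxygen O4 and the methylene carbon C8, and C8 is attached to a benzene ring with a cyano group at the para position. Now look at the step as drawn: `N#Cc1ccc([CH2:8][C:7](=[O:4])[N-:2][Cl:5])cc1>>N#Cc1ccc([CH2:8][N:2]=[C:7]=[O:4])cc1.[Cl-:5]`.

As drawn, from left to right, this step is a Hofmann rearrangement of an N-haloamide anion to an isocyanate and a halide ion.

What must change? Compare the two sides and you can name the bonds yourself. C8-C7 breaks. C8-N2 forms. N2-Cl5 breaks, and the chlorine departs as chloride. C7-N2 rises to a double bond.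

How hard should that be, if the structures are all you have? The forecaster reasoned that the cyano group on the ring would make C8 a less willing migrator and would raise the barrier. The forecaster argued that the charge on the anion and the chloride leaving group would pull the other way. The forecaster thought that the polar continuum would stabilise the departing chloride and would lower the barrier as well. And the energy of the whole step? The forecaster expected a charged chloroamide anion to give way to a stable isocyanate and a well-solvated chloride, with energy released.

So how high is the climb? You need the convention before any number: barriers are counted from the reactant at its lowest located minimum; unless something else is named they are given in electronic energy, in a conductor-like polarizable continuum model of water, at ωB97M-V/def2-TZVP//B3LYP-D3(BJ)/ma-def2-SVP (with p functions on hydrogen); the geometries were optimised in that medium too. The calculation arrives at a barrier of 22.5 kcal/mol in electronic energy above the reactant at its lowest located minimum at ωB97M-V/def2-TZVP//B3LYP-D3(BJ)/ma-def2-SVP (with p functions on hydrogen) in a conductor-like polarizable continuum model of water. As to that climb, the blind forecast of 22.0 kcal/mol for the barrier in electronic energy above the reactant at its lowest located minimum at ωB97M-V/def2-TZVP//B3LYP-D3(BJ)/ma-def2-SVP (with p functions on hydrogen) in a conductor-like polarizable continuum model of water was 0.5 kcal/mol too low, which counts as a hit.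

Is this the only number you could quote for the same saddle point? Walk through the kinds of energy and see. Zero-point energy is the vibrational energy that a molecule keeps even at absolute zero. With that term included, you reach a barrier of 20.6 kcal/mol in electronic energy with zero-point energy above the reactant at its lowest located minimum at ωB97M-V/def2-TZVP//B3LYP-D3(BJ)/ma-def2-SVP (with p functions on hydrogen) in a conductor-like polarizable continuum model of water. Next on the ladder stands a barrier of 20.9 kcal/mol in enthalpy above the reactant at its lowest located minimum at ωB97M-V/def2-TZVP//B3LYP-D3(BJ)/ma-def2-SVP (with p functions on hydrogen) in a conductor-like polarizable continuum model of water. Turning to free energy, you meet a barrier of 20.3 kcal/mol in free energy (harmonic, 1 atm) above the reactant at its lowest located minimum at ωB97M-V/def2-TZVP//B3LYP-D3(BJ)/ma-def2-SVP (with p functions on hydrogen) in a conductor-like polarizable continuum model of water. What of the standard state? The other one brings a barrier of 20.3 kcal/mol in free energy (harmonic, 1 M) above the reactant at its lowest located minimum at ωB97M-V/def2-TZVP//B3LYP-D3(BJ)/ma-def2-SVP (with p functions on hydrogen) in a conductor-like polarizable continuum model of water. And the low modes? Their treatment yields a barrier of 20.2 kcal/mol in free energy (low modes after Grimme, 1 atm) above the reactant at its lowest located minimum at ωB97M-V/def2-TZVP//B3LYP-D3(BJ)/ma-def2-SVP (with p functions on hydrogen) in a conductor-like polarizable continuum model of water. The last of this family is a barrier of 20.2 kcal/mol in free energy (low modes after Grimme, 1 M) above the reactant at its lowest located minimum at ωB97M-V/def2-TZVP//B3LYP-D3(BJ)/ma-def2-SVP (with p functions on hydrogen) in a conductor-like polarizable continuum model of water.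

Now ask what the level of theory does. With the saddle point and the minima on both sides kept as optimised at B3LYP-D3(BJ)/ma-def2-SVP (with p functions on hydrogen), the barrier in electronic energy above the reactant at its lowest located minimum in a conductor-like polarizable continuum model of water comes to 15.0 kcal/mol at B3LYP-D3(BJ)/ma-def2-SVP (with p functions on hydrogen), 16.3 kcal/mol at B3LYP-D3(BJ)/def2-TZVP, 20.5 kcal/mol at PBE0-D3(BJ)/def2-TZVP and 22.5 kcal/mol at ωB97M-V/def2-TZVP.

Last comes the medium, and here you have three cases. Going from the gas phase to a conductor-like polarizable continuum model of dichloromethane at B3LYP-D3(BJ)/ma-def2-SVP (with p functions on hydrogen), both on the geometries optimised in a conductor-like polarizable continuum model of water, in electronic energy, lowers the barrier, counted from the reactant at its lowest located minimum, by 4.2 kcal/mol. For the second medium, going from the gas phase to a conductor-like polarizable continuum model of acetonitrile at B3LYP-D3(BJ)/ma-def2-SVP (with p functions on hydrogen), both on the geometries optimised in a conductor-like polarizable continuum model of water, in electronic energy, lowers the barrier, counted from the reactant at its lowest located minimum, by 5.0 kcal/mol. For the third, going from the gas phase to a conductor-like polarizable continuum model of water at B3LYP-D3(BJ)/ma-def2-SVP (with p functions on hydrogen), both on the geometries optimised in a conductor-like polarizable continuum model of water, in electronic energy, lowers the barrier, counted from the reactant at its lowest located minimum, by 5.2 kcal/mol.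

Where does the step lead? The path ends with a reaction energy of -34.9 kcal/mol in electronic energy between the minima at the two ends of the path at ωB97M-V/def2-TZVP//B3LYP-D3(BJ)/ma-def2-SVP (with p functions on hydrogen) in a conductor-like polarizable continuum model of water. The calculation also has a reaction energy of -42.0 kcal/mol in electronic energy between the minima at the two ends of the path at B3LYP-D3(BJ)/ma-def2-SVP (with p functions on hydrogen) in a conductor-like polarizable continuum model of water. The step delivers a reaction energy of -31.6 kcal/mol in electronic energy between the separate, relaxed molecules of the two sides at ωB97M-V/def2-TZVP//B3LYP-D3(BJ)/ma-def2-SVP (with p functions on hydrogen) in a conductor-like polarizable continuum model of water. The blind forecast of -36.0 kcal/mol for the reaction energy in electronic energy between the separate, relaxed molecules of the two sides at ωB97M-V/def2-TZVP//B3LYP-D3(BJ)/ma-def2-SVP (with p functions on hydrogen) in a conductor-like polarizable continuum model of water was 4.4 kcal/mol too low.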